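The ring of atoms in which the bonds change can be read from the reaction as drawn: `C[C:1](=[CH2:6])[CH:8]=[O:9].C1C[CH:5]=[CH:7]1>>C[C:1]1=[CH:8][O:9][C@H:5]2CC[C@H:7]2[CH2:6]1`.

As drawn, from left to right, this step is a hetero-Diels-Alder reaction of a heterodiene with an alkene.

Which atoms make up that ring? There are six: C1, C6, C7, C5, O9 and C8, named in their order round the ring.

Which molecules stand on each side? On the left, `[CH2:6]=[C:1](C)[CH:8]=[O:9]` is an unsaturated aldehyde, with C8 and O9 as its carbonyl group and C6 as its methylene end. Beside it, `[CH:5]1=[CH:7]CC1` is cyclobutene, a four-membered ring whose double bond joins C5 and C7. On the right stands one molecule, `C[C:1]1=[CH:8][O:9][C@H:5]2CC[C@H:7]2[CH2:6]1`: a six-membered ring that contains O9, fused at C5 and C7 to the four-membered ring.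

Which bonds are new? C6-C7 forms, and O9-C5 forms.

What becomes of the three double bonds on the left? C6-C1 drops to a single bond, C8-O9 drops to a single bond, and C7-C5 drops to a single bond. C1-C8 rises to a double bond.

What else sits at the reacting atoms? C1 carries the methyl group, and C5 and C7 are drawn as stereocentres in the product.

Each reaction energy is the difference between the separate, relaxed molecules of the two sides: what the product side has, less what the reactant side has; throughout this class two molecules become one; everything here is at B3LYP-D3(BJ)/def2-SVP in the gas phase, the geometries and harmonic frequencies too; free energies are for ideal gases at 298.15 K, each species at 1 atm.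

In electronic energy the reaction energy is -34.8 kcal/mol, in free energy -16.1 kcal/mol: this step's correction comes to +18.7 kcal/mol.

By itself the entropy term is +14.5 kcal/mol: of two molecules' translation and rotation only one molecule's is left in the product; zero-point energy and thermal enthalpy make up the other +4.2 kcal/mol of the correction.

For the 22,021 computed steps of whatever class in which two molecules become one, the largest with 28 non-hydrogen atoms, the median correction is +18.1 kcal/mol, four in five from +16.1 kcal/mol to +19.7 kcal/mol; for a similar step of a class not counted here: add 18.1 kcal/mol to its electronic reaction energy; margin 2.0 kcal/mol. That margin comes from the classes counted, most of them cycloadditions, and does not hold for every class: many steps that join two molecules add only about 15 kcal/mol.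

In this class by itself 174 steps are counted: a median correction of +19.1 kcal/mol, with four in five from +18.3 kcal/mol to +19.8 kcal/mol; this step lies inside that range.

For a further step of the class: add 19.1 kcal/mol to its electronic reaction energy to obtain the one in free energy; margin 0.8 kcal/mol (how far that range reaches from its median); the two margins come from how far the corrections scatter; the error of the level itself is in neither.

Here the rule by the count of molecules yields -16.7 kcal/mol and the calculation -16.1 kcal/mol: a gap of 0.6 kcal/mol, inside that rule's margin of 2.0 kcal/mol.

With the class's median instead, -34.8 kcal/mol plus 19.1 kcal/mol makes -15.7 kcal/mol, 0.4 kcal/mol away from the computed -16.1 kcal/mol, inside the class's margin of 0.8 kcal/mol; here the class's rule comes nearer.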